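`Fc1ccc([C:2]#[N+:1][CH2-:4])cc1.c1ccc([C:8]#[CH:3])nc1`

C2-C3 and C4-C8: those are the two bonds you have to make, and you find them in this reaction: `Fc1ccc([C:2]#[N+:1][CH2-:4])cc1.c1ccc([C:8]#[CH:3])nc1>>Fc1ccc([C:2]2=[N:1][CH2:4][C:8](c3ccccn3)=[CH:3]2)cc1`. The step drawn here, read from left to right, is a 1,3-dipolar cycloaddition of a nitrile ylide to an alkyne.

What are the two molecules on the left? The first, `[CH2-:4][N+:1]#[C:2]c1ccc(F)cc1`, is the nitrile ylide, a chain of three atoms, C2, N1 and C4, with a triple bond from C2 to N1. As drawn, N1 bears a formal positive charge and C4, a methylene end, bears a formal negative charge. C2 carries a phenyl ring with a fluorine in the para position. The second, `[CH:3]#[C:8]c1ccccn1`, is the alkyne. C3 is its terminal carbon, with one hydrogen on it, and C8 carries a pyridine ring, attached through the ring carbon next to the pyridine nitrogen.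

And the right side? It is one molecule, `Fc1ccc(C2=NCC(c3ccccn3)=C2)cc1`, drawn with no formal charges. It holds a five-membered ring with one nitrogen atom.

Which end of the ylide meets which end of the alkyne? C2-C3 forms between the ylide carbon with the fluorinated phenyl ring and the terminal alkyne carbon. C4-C8 forms between the methylene end and the alkyne carbon with the pyridine ring.

What has to break? The drawing parts no pair of atoms. C3-C8, a triple bond on the left, is a double bond on the right. The triple bond from nitrogen to the ylide carbon with the phenyl ring is a double bond on the right as well.

Energies, geometries and harmonic frequencies alike come from B3LYP-D3(BJ)/def2-SVP, gas phase; the class is one in which two molecules become one; the two reaction energies told here are taken between the separate, relaxed molecules of the two sides, as the product side's energy less the reactant side's; each species counts as an ideal gas at 1 atm, 298.15 K. In electronic energy the reaction energy is -98.1 kcal/mol, in free energy -79.0 kcal/mol: this step's correction comes to +19.1 kcal/mol. +14.8 kcal/mol is the entropy term by itself: two freely moving molecules have become one, which trades translation and rotation for vibration; the rest of the correction, +4.3 kcal/mol, is zero-point energy and thermal enthalpy. Class aside, over 22,021 computed steps in which two molecules become one, none larger than 28 non-hydrogen atoms, the correction has a median of +18.1 kcal/mol, and four in five lie between +16.1 kcal/mol and +19.7 kcal/mol; for a similar step of a class not counted here: add 18.1 kcal/mol to its electronic reaction energy; margin 2.0 kcal/mol. That margin comes from the classes counted, most of them cycloadditions, and does not hold for every class: many steps that join two molecules add only about 15 kcal/mol. Among 296 counted steps of this class the median correction is +19.5 kcal/mol; +18.7 kcal/mol to +20.5 kcal/mol holds four in five; the step told here stands inside that range. For a further step of the class: add 19.5 kcal/mol to its electronic reaction energy to obtain the one in free energy; margin 1.0 kcal/mol (how far that range reaches from its median); such a margin covers the correction alone and says nothing of how accurate either reaction energy is. Worked on this step, the rule by the count of molecules gives -80.0 kcal/mol; computed: -79.0 kcal/mol; 1.0 kcal/mol apart, inside the count's margin of 2.0 kcal/mol. With the class's median instead, -98.1 kcal/mol plus 19.5 kcal/mol makes -78.6 kcal/mol, 0.4 kcal/mol away from the computed -79.0 kcal/mol, inside the class's margin of 1.0 kcal/mol; of the two the class's rule lands nearer.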